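`CCOC(=O)[C:7]#[N+:8][N-:5]C.C1C[C:2](=[O:1])C1`

An ethyl ester group sits on C7 and a methyl group on N5 of the chain C7, N8, N5, in which N8 carries a positive formal charge and N5 a negative one. C7 is triple-bonded to N8, and N8 is singly bonded to N5. The second molecule is a ketone: C2 is double-bonded to O1 and belongs to a four-membered ring of carbon atoms. With labels on the atoms, the step is written `CCOC(=O)[C:7]#[N+:8][N-:5]C.C1C[C:2](=[O:1])C1>>CCOC(=O)[C:7]1=[N:8][N:5](C)[C:2]2(CCC2)[O:1]1`.

The step drawn here, read from left to right, is a 1,3-dipolar cycloaddition of a nitrile imine to a carbonyl group.

Reading the two sides against each other, two bonds form, C7-O1 and N5-C2. O1-C2 drops to a single bond, and C7-N8 is drawn as a double bond on the right-hand side. The drawn product holds a new five-membered ring made of C7, N8, N5, C2 and O1. The four-membered ring stays in place, so C2 is shared by both rings and now bears O1, N5 and two ring carbons. The ester group remains on C7 and the methyl group on N5, and the drawing of the product carries no formal charges.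

The drawing leaves open where the transition state lies on the path, how high it stands and how far the bonds have changed there. For the energies, unless something else is named, barriers are counted from the complex of the two partners and given in electronic energy, in the gas phase, at B3LYP-D3(BJ)/def2-SVP. For the bonds, charges are IAO charges and bond orders are Wiberg bond orders in the IAO basis.

Where along the path does the transition state lie? 39% of the stretch of the path in which the bonds change lies before the transition state. At that place the pairs to read are C7 with O1 and N5 with C2. 39% of the way along the stretch of the path in which the bonds change, the electronic energy at B3LYP-D3(BJ)/def2-SVP in the gas phase lies 15.7 kcal/mol above the complex of the two partners; C7-O1 measures 2.02 Å (bond order 0.27), N5-C2 measures 2.25 Å (0.25).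

How high is this transition state? The calculation arrives at a barrier of 15.7 kcal/mol at B3LYP-D3(BJ)/def2-SVP in the gas phase, in electronic energy, above the complex of the two partners, with a barrier of 17.5 kcal/mol at ωB97M-V/def2-TZVP//B3LYP-D3(BJ)/def2-SVP in the gas phase, in electronic energy, above the complex of the two partners beside it.

How far have the bond changes come at the transition state? Judged by how far the bond changes have come at the transition state, 26% on average (under 40% early, over 60% late), the transition state is early; the per cent of the stretch says where it lies on the way, which is another measure. Along the path the bonds change in one stage.

Then the same pairs, C7 with O1 and N5 with C2, come up once more. 99% of the way along the stretch of the path in which the bonds change, the electronic energy at B3LYP-D3(BJ)/def2-SVP in the gas phase lies 26.9 kcal/mol below the complex of the two partners; C7-O1 measures 1.41 Å (bond order 0.98), N5-C2 measures 1.58 Å (0.90).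

At 99% of that stretch the path is not yet at its end: the energy there lies 11.3 kcal/mol above the minimum at the product end of the path. The whole step has a reaction energy of -38.2 kcal/mol at B3LYP-D3(BJ)/def2-SVP in the gas phase, in electronic energy, between the minima at the two ends of the path.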